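Bonds to make and break in `O=[N+]([O-])/[CH:8]=[CH:3]/[CH:1]=[CH2:5].N#C[C:7]#[C:9]C#N>>N#C[C:7]1=[C:9](C#N)[C@H:8]([N+](=O)[O-])[CH:3]=[CH:1][CH2:5]1`: C5-C7 and C8-C9 are made, and what gets broken is one bond out of each multiple bond at the reacting carbons, with every atom pair staying joined. The step drawn here, read from left to right, is a Diels-Alder reaction with an alkyne as the dienophile.

Left side, two molecules. `[CH2:5]=[CH:1]/[CH:3]=[CH:8]/[N+](=O)[O-]` is the diene, a chain of four carbons running C8, C3, C1, C5, with double bonds at C3-C8 and C5-C1 and the single bond C1-C3 between them. `N#C[C:7]#[C:9]C#N` is the alkyne, with C7-C9 as its triple bond. Right side, one molecule: `N#C[C:7]1=[C:9](C#N)[C@H:8]([N+](=O)[O-])[CH:3]=[CH:1][CH2:5]1`, a six-membered carbon ring closed through C5-C7 and C8-C9. In that ring C1-C3 rises to a double bond, while C5-C1 and C3-C8 each drop to a single bond. C7-C9 is drawn as a double bond on the product side.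

Now the reacting ends. C8 carries the nitro group and one hydrogen, and C5 is a plain methylene end. C7 and C9 each carry a cyano group, which puts a cyano-bearing carbon at one end of each of the new connections. C8 is a stereocentre in the product, drawn with one definite configuration.

The class is one in which two molecules become one; for both reaction energies the reactant side's energy is taken off the product side's: a difference between the separate, relaxed molecules of the two sides; everything here is at B3LYP-D3(BJ)/def2-SVP in the gas phase, the geometries and harmonic frequencies too; each species counts as an ideal gas at 1 atm, 298.15 K. The correction of this step is +15.7 kcal/mol: its reaction energy is -61.6 kcal/mol in electronic energy and -45.9 kcal/mol in free energy. Two molecules end as one, so free motion has turned into vibration: the entropy term alone comes to +12.9 kcal/mol; zero-point energy and thermal enthalpy make up the other +2.8 kcal/mol of the correction. Over 22,021 computed steps of every class in which two molecules become one (up to 28 non-hydrogen atoms), the correction has a median of +18.1 kcal/mol, and four in five lie between +16.1 kcal/mol and +19.7 kcal/mol; a step of an unknown class can go by this: add 18.1 kcal/mol to its electronic reaction energy, give or take 2.0 kcal/mol. That count is mostly of cycloadditions, though, and a whole class of any kind can lie outside its margin, often at about 15 kcal/mol. Set apart as this class, 121 counted steps show a median correction of +16.6 kcal/mol, with +15.6 kcal/mol to +19.0 kcal/mol for four in five; the step told here stands inside that range. The class's rule gives a further step's reaction energy in free energy as its electronic reaction energy plus 16.6 kcal/mol, give or take 2.4 kcal/mol (how far that range reaches from its median); neither margin says how accurate a reaction energy is at this level: each measures the spread of the correction. For this step the count of molecules alone leads to -43.5 kcal/mol, the calculation to -45.9 kcal/mol: a gap of 2.4 kcal/mol, outside the count's margin of 2.0 kcal/mol. The class's rule, worked likewise: -61.6 kcal/mol plus 16.6 kcal/mol gives -45.0 kcal/mol, 0.9 kcal/mol from the computed -45.9 kcal/mol, inside the class's margin of 2.4 kcal/mol; of the two the class's rule lands nearer.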